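How does this step run, and how high is its barrier: `CC(C)/[CH:9]=[S+:8]/[O-:5].C[C:3](C)=[CH:2]C(F)(F)F>>CC(C)[C@H:9]1[S:8][O:5][C@H:2](C(F)(F)F)[C:3]1(C)C`?

Let us take it bond by bond. Two bonds have to be made: C9-C3 and O5-C2. Nothing has to break outright, yet two double bonds have to give way: C9-S8 drops to a single bond, and C3-C2 drops to a single bond. S8-O5 is drawn as a single bond on both sides of the arrow.

Now look at each partner in turn. In the left-hand molecule, C9 carries one hydrogen and an isopropyl group and is joined by a double bond to S8, and S8 is joined in turn to O5. The drawing puts a formal positive charge on S8 and a formal negative charge on O5. So you have a chain of three atoms whose two ends are C9 and O5. In the right-hand molecule, the double bond joins C3, which carries two methyl groups, to C2, which carries one hydrogen and the trifluoromethyl group.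

Next, pair up the ends. C9 goes to C3, and O5 goes to C2. Read the product with that in mind: `CC(C)[C@H:9]1[S:8][O:5][C@H:2](C(F)(F)F)[C:3]1(C)C` is a ring of five atoms, running C9, S8, O5, C2, C3 and back to C9. Sulfur and oxygen carry no formal charge in it. C9 keeps its isopropyl group and C2 keeps its trifluoromethyl group, each beside one hydrogen, and both are stereocentres as drawn. C3 now holds its two methyl groups and two ring bonds.

Both new bonds belong to the same step. At the saddle point the reacting atoms form a ring of five atoms, and this transition state is exo. How high is that pass?

Each number in a solvent rests on single points at the gas-phase geometries, in electronic energy at B3LYP-D3(BJ)/def2-SVP, and is set against the gas phase; the barrier is counted from the complex of the two partners; up to 0.5 kcal/mol counts as about the same. For this step the calculation finds a barrier of 21.0 kcal/mol in the gas phase. In acetonitrile the conductor-like model raises the barrier by 0.1 kcal/mol and SMD lowers it by 0.1 kcal/mol: both count as about the same as in the gas phase. In toluene the conductor-like model raises the barrier by 0.1 kcal/mol and SMD raises it by 0.4 kcal/mol: both count as about the same as in the gas phase. In the conductor-like model the barrier comes out about the same in acetonitrile and in toluene: 0.0 kcal/mol apart. Charges are IAO charges. The labelled atoms are C9, S8 and O5 of the left-hand molecule and C3 and C2 of the right-hand one: C9-C3 and O5-C2 form, C9-S8 and C3-C2 drop to single bonds, and S8-O5 is drawn as a single bond on both sides. Signs aside, the labelled atoms bear 0.66 e less charge at the transition state than at the reactant end of the path. In every 100 steps computed alike whose labelled atoms bear over 0.10 e less charge, signs aside, at the transition state, acetonitrile in the conductor-like model lowers the barrier in 30, raises it in 35 and leaves it about the same in 35: this step belongs to the 35 with about the same barrier; in SMD acetonitrile leaves this step's barrier about the same. A basis as small as def2-SVP describes oxidised sulfur poorly. With the geometries unchanged, a better level, ωB97M-V/def2-TZVP, gives this step a gas-phase barrier of 29.1 kcal/mol.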